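The question is how high the barrier of this step is, and what that figure means when one saddle point can be quoted in several kinds of energy.

In `c1coc([C:2]#[CH:3])c1.C[S:6][OH:1]>>C[S@@:6]([C:2](c1ccco1)=[CH2:3])=[O:1]`, the alkyne carbon C2 carries a furan ring, joined through the ring carbon next to the ring oxygen, and its partner C3 carries only its own hydrogen. On the other molecule, S6 carries a methyl group and O1, and O1 carries H1. Two molecules enter the step and one leaves it. Across the arrow, S6 stands on C2, the former H1 stands on C3, and O1 remains on S6 alone. So two bonds form, C2-S6 and C3-H1, and one breaks, O1-H1. C3-C2 is drawn triple on the left and double on the right, S6-O1 goes from single to double, and the product has a methylene end at C3. The furan ring is drawn alike on both sides.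

The step drawn here, read from left to right, is a syn addition of a sulfenic acid to an alkyne over five centres, giving the vinyl sulfoxide.

How high does the saddle point lie above the two separated molecules? How far does that height move from one kind of energy to the next? And where does the step end?

Here the level is ωB97M-V/def2-TZVP//B3LYP-D3(BJ)/def2-SVP in the gas phase, energies are told in electronic energy and a barrier is measured from the separated molecules, save where something else is named. The bare electronic energy is the starting place, and for it the calculation finds a barrier of 11.0 kcal/mol above the separated molecules, in electronic energy at ωB97M-V/def2-TZVP//B3LYP-D3(BJ)/def2-SVP in the gas phase. Zero-point energy is the next term to bring in, and with it the same saddle point carries a barrier of 9.8 kcal/mol above the separated molecules, in electronic energy with zero-point energy at ωB97M-V/def2-TZVP//B3LYP-D3(BJ)/def2-SVP in the gas phase. Enthalpy comes next, with a barrier of 9.1 kcal/mol above the separated molecules, in enthalpy at ωB97M-V/def2-TZVP//B3LYP-D3(BJ)/def2-SVP in the gas phase. Free energy is the kind to take up now, and the computed value is a barrier of 22.0 kcal/mol above the separated molecules, in free energy (harmonic, 1 atm) at ωB97M-V/def2-TZVP//B3LYP-D3(BJ)/def2-SVP in the gas phase. The treatment of the low modes is the next choice, and it leads to a barrier of 22.7 kcal/mol above the separated molecules, in free energy (low modes after Grimme, 1 atm) at ωB97M-V/def2-TZVP//B3LYP-D3(BJ)/def2-SVP in the gas phase.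

One choice remains, the standard state. The standard state of a free energy for dissolved species is the agreed reference concentration at which each species is taken to be present. With that reference, the harmonic treatment gives a barrier of 20.1 kcal/mol above the separated molecules, in free energy (harmonic, 1 M) at ωB97M-V/def2-TZVP//B3LYP-D3(BJ)/def2-SVP in the gas phase. The low-mode treatment with the same reference gives a barrier of 20.8 kcal/mol above the separated molecules, in free energy (low modes after Grimme, 1 M) at ωB97M-V/def2-TZVP//B3LYP-D3(BJ)/def2-SVP in the gas phase.

Last comes the end of the path. The step has a reaction energy of -19.4 kcal/mol between the minima at the two ends of the path, in electronic energy at B3LYP-D3(BJ)/def2-SVP in the gas phase. The step has a reaction energy of -26.3 kcal/mol between the minima at the two ends of the path, in electronic energy at ωB97M-V/def2-TZVP//B3LYP-D3(BJ)/def2-SVP in the gas phase.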